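Bonds to make and break, by label, in `O=[C:6](O)[NH2:5].C[CH:1]=[CH2:2]>>C[CH:1]([C:6](=O)O)[CH2:2][NH2:5]`: C1-C6 and C2-N5 form, C6-N5 breaks, and C1-C2 drops to a single bond. A carbon-carbon bond forms, a carbon-nitrogen bond forms, a carbon-nitrogen bond breaks and a carbon-carbon double bond becomes a single bond: this pattern the step shares with the other members of its class, steps that start from two molecules, all from a public data set, all recomputed alike. Of a structure only the changing bonds, and which of them have an atom in common, decide on membership; 10 non-hydrogen atoms is the largest member's size.

Carbamic acid is one partner, with four non-hydrogen atoms. Its C6 is a carbonyl carbon that also carries a hydroxyl group, and N5 sits on C6 as an amino group with two hydrogens. C6-N5 is the link between a carbonyl carbon and nitrogen, as in an amide. Propene is the other partner, with three non-hydrogen atoms. C1 is its inner alkene carbon, bearing the methyl group and one hydrogen; C2 is the methylene end, bearing two hydrogens. Neither molecule has a ring or a formal charge as drawn. At the saddle point the reacting atoms form a ring of four atoms, running C1, C6, N5, C2. The product is an open-chain amino acid with seven non-hydrogen atoms: C1 now bears a carboxylic acid group as well as its methyl group and its hydrogen, and C2 is a methylene carrying the amino group.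

Both barriers are electronic energies in the gas phase, counted from the separated molecules, on geometries from B3LYP-D3(BJ)/def2-SVP. Between M06-2X/def2-TZVP and ωB97M-V/def2-TZVP this step's barrier moves by -0.8 kcal/mol: from 60.9 kcal/mol to 60.1 kcal/mol. The 217 steps of its class computed alike show -0.9 kcal/mol in the median for that change, eight of ten between -2.0 kcal/mol and +0.2 kcal/mol: this step lies inside that span. The class moves by -0.9 kcal/mol in the median, by less than its allowance; on a single step the median may help or not; the barrier at ωB97M-V/def2-TZVP of a next step computed alike is estimated by its barrier at M06-2X/def2-TZVP with the class's median added, give or take 1.1 kcal/mol: it held in eight of ten or more of these steps. This step's own barriers, 60.9 kcal/mol at M06-2X/def2-TZVP and 60.1 kcal/mol at ωB97M-V/def2-TZVP, differ by 0.8 kcal/mol; the class's median added gives a sum of 60.0 kcal/mol, 0.1 kcal/mol away: within the allowance. This step is itself among the 217 steps counted.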